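What can be said about this barrier before anything is computed for this molecule? A sceptic begins with the drawings and asks only what they show.

The reactant is `C=[C:9](/[CH:6]=[CH:3]/C)[N:1](C)N`, an open chain. N1 is bonded to C9, C9 to C6, and C6 to C3 through a double bond as drawn. The product is `C=[C:9]1[CH-:6][C@H:3](C)[N@+:1]1(C)N`. There N1 and C3 are joined, so a ring of four atoms is closed: N1, C9, C6 and C3. In the product as drawn, N1 bears a formal positive charge and C6 a formal negative one. N1-C3 forms, and in the drawings C6-C3 drops to a single bond. Nothing breaks. That is what the structures give; they carry no energy.

Where, then, can a number come from? From other reactions with the same bond changes, if one knows exactly what makes them a group and how many were counted.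

The class is defined by the bonds that form and change their bond order (N1-C3 forms, and C6-C3 and C9-C6 change their bond order), by one reactant molecule and by the RGD1 data set, computed anew at B3LYP-D3(BJ)/def2-SVP; nothing else is shared by rule. The numbers of the class are counted over 33 of the reactions of this class from the RGD1 data set that we have computed anew, drawn by lot, each with a path of our own that joins its two ends.

Before an energy is quoted, its meaning has to be fixed: what follows is electronic energy at ωB97M-V/def2-TZVP on geometries from B3LYP-D3(BJ)/def2-SVP in the gas phase wherever nothing else is named, with each barrier counted from the minimum at the reactant end of the path.

What is the centre of that group? The counted reactions show a median barrier of the class of 62.9 kcal/mol in electronic energy above the minimum at the reactant end of the path. This is the anchor, a median, and it is not this reaction's barrier. How wide is the spread around it? At one end stands a 10th-percentile barrier of the class of 50.2 kcal/mol. At the other end stands a 90th-percentile barrier of the class of 87.7 kcal/mol.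

What does the card say for the present case when that case itself is kept out of the count? Here the class card's estimate of 64.0 kcal/mol for the barrier in electronic energy above the minimum at the reactant end of the path at ωB97M-V/def2-TZVP//B3LYP-D3(BJ)/def2-SVP in the gas phase, made without this reaction, came out 1.5 kcal/mol too high. That is an estimate, not a calculation of this molecule. How well does the same procedure do across the counted reactions? The test yields a mean absolute error of 12.5 kcal/mol for the card's own estimate of the barrier in electronic energy (the median of the other members), each member left out in turn.

Now the molecule's own path. How high is the saddle point? For this ring closure the calculation finds a barrier of 62.5 kcal/mol in electronic energy above the minimum at the reactant end of the path at ωB97M-V/def2-TZVP//B3LYP-D3(BJ)/def2-SVP in the gas phase. Where does the charged ring lie against the open chain? The two minima are separated by a reaction energy of 49.2 kcal/mol in electronic energy between the minima at the two ends of the path at ωB97M-V/def2-TZVP//B3LYP-D3(BJ)/def2-SVP in the gas phase. And where along the path does the saddle point stand? According to the optimised path, the transition state is late.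

The remaining question concerns geometry: how close are N1 and C3 when the energy peaks? The group again supplies a scale, with a median N1-C3 length of 1.84 Å at the transition states of the class. Its spread runs between a 10th-percentile N1-C3 length of 1.74 Å and a 90th-percentile N1-C3 length of 1.94 Å. For the present reaction, the class card's estimate of 1.84 Å for N1-C3 at the transition state, made without this reaction, came out 0.03 Å too short. The optimised saddle point itself has N1-C3 at 1.87 Å at the transition state.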